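Two bonds have to be made in `C[c:2]1[n:9][n:8][cH:11][n:5][n:7]1.O=C/[CH:1]=[CH:10]/C(F)(F)F>>C[C@:2]12[N:9]=[N:8][C@H:11]([N:5]=[N:7]1)[C@H:10](C(F)(F)F)[C@H:1]2C=O`: C2-C1 and C11-C10. No bond has to be broken outright, yet seven other bonds change their order. One reactant is a six-membered ring of two carbons and four nitrogens, and the other is an open-chain alkene. In the ring, C2 bears the methyl group and C11 bears a hydrogen; these two carbons stand opposite each other, with N9 and N8 on one side and N7 and N5 on the other. In the alkene, C1 bears the formyl group and C10 bears the trifluoromethyl group, and the two groups are drawn trans across the double bond. The new bonds pair the ends in one sense: C2, the carbon with the methyl group, takes C1, and C11 takes C10. C1-C10 drops to a single bond. In the ring, the four bonds at the two carbons, C2-N7, C2-N9, N5-C11 and N8-C11, drop to single bonds, while N7-N5 and N9-N8 rise to double bonds. Each nitrogen keeps its two neighbours, now with one single and one double bond, and each of C2, C11, C1 and C10 ends with four singly bonded neighbours. The product is a bicyclic cage: C2 and C11 are its bridgeheads, linked by three two-atom bridges, N9-N8, N7-N5 and C1-C10. The carbon bridge carries the formyl and trifluoromethyl groups. The whole change belongs to one step, with one saddle point between the complex of the two partners and the cage. How high is that saddle point?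

Energies are electronic, at B3LYP-D3(BJ)/def2-SVP; the barrier is counted from the complex of the two partners; each number in a solvent rests on single points at the gas-phase geometries and is set against the gas phase; 0.5 kcal/mol or less counts as about the same. The calculation gives this step a barrier of 19.5 kcal/mol in the gas phase. The conductor-like model lowers the barrier by 0.5 kcal/mol in acetonitrile and lowers it by 0.2 kcal/mol in toluene: both count as about the same as in the gas phase. SMD raises the barrier by 0.7 kcal/mol in acetonitrile and raises it by 1.5 kcal/mol in toluene. For toluene SMD leaves the barrier 1.7 kcal/mol above the conductor-like model's, the larger of the two gaps between the models. By charge is meant the IAO charge. The labelled atoms are C1 and C10 of the alkene and C2, N9, N8, C11, N5 and N7 of the ring; at them C2-C1 and C11-C10 form, C1-C10, C2-N7, C2-N9, N5-C11 and N8-C11 drop to single bonds, and N7-N5 and N9-N8 rise to double bonds. The labelled atoms bear about as much charge, whatever its sign, at the transition state as at the reactant end of the path. In every 100 steps computed alike whose labelled atoms bear about as much charge, signs aside, at the transition state, acetonitrile in the conductor-like model lowers the barrier in 54, raises it in 13 and leaves it about the same in 33: this step belongs to the 33 with about the same barrier; in SMD acetonitrile raises this step's barrier.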